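`CC[C:3]1=[C:6](OC)[C@H:4]2CC[C@@H:1]1[C:2]2=[O:8]>>CC[C:3]1=[CH:1]CC[CH:4]=[C:6]1OC.[C-:2]#[O+:8]`

`COC[C:3]1=[C:6](OC)[C@@H:4]2CC[C@H:1]1[C:2]2=[O:8]>>COC[C:3]1=[CH:1]CC[CH:4]=[C:6]1OC.[C-:2]#[O+:8]`

One class holds both reactions shown: taken from left to right as drawn, either one is a cheletropic loss of carbon monoxide from a cyclic ketone to a diene.

Same in the ethyl member and the methoxymethyl member: the left-hand side is one molecule, a six-membered carbon ring of C1, C3, C6, C4 and two methylene carbons, with the carbonyl carbon C2 bridging C1 and C4 and a methoxy group on C6. The right-hand side is two molecules: a six-membered ring with two double bonds, and carbon monoxide, made up of C2 and O8. Gone on the right are C1-C2 and C4-C2: two bonds break, and C2 has no bond to the ring. C3-C1 rises to a double bond, and C4-C6 rises to a double bond. C6-C3 drops to a single bond. C2-O8 is drawn double on the left and triple on the right, with a formal negative charge on C2 and a formal positive charge on O8.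

The one changed group stands on C3: ethyl in the ethyl member, methoxymethyl in the methoxymethyl member. On the left, C3 is a carbon of the C6-C3 double bond and the neighbour of C1, which holds one of the breaking bonds. On the right, C3 has its double bond to C1 and its single bond to C6.

A reaction energy is, for both members, the difference between the separate, relaxed molecules of the two sides, left-hand side subtracted from right-hand side; the reaction energies compared are electronic ones, for the gas phase; reaction energies are ranked with their signs, the more negative being the lower, and not ranked at 1.0 kcal/mol or less apart; the structures of reactants and products were optimised once, at B3LYP-D3(BJ)/def2-SVP, and both levels use them.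

At B3LYP-D3(BJ)/def2-SVP, 7.8 kcal/mol is computed as the reaction energy of the ethyl member, 9.4 kcal/mol as that of the methoxymethyl member: a difference of 1.6 kcal/mol, and the ethyl member lies lower.

The reaction energies at ωB97M-V/def2-TZVP are 4.5 kcal/mol (the ethyl member) and 5.1 kcal/mol (the methoxymethyl member): a difference of 0.6 kcal/mol, too close to call.

The difference, the methoxymethyl member's reaction energy less the ethyl member's, is itself a reaction energy: that of a formal exchange, the methoxymethyl member's reaction run forwards and the ethyl member's run backwards.

On going from B3LYP-D3(BJ)/def2-SVP to ωB97M-V/def2-TZVP the reaction energy of the ethyl member shifts by -3.3 kcal/mol, the one of the methoxymethyl member by -4.3 kcal/mol; the difference reads +1.6 kcal/mol at B3LYP-D3(BJ)/def2-SVP and +0.6 kcal/mol at ωB97M-V/def2-TZVP and so changes by 1.0 kcal/mol.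

The count for this class covers 320 pairs built from 264 reactions: 0.5 kcal/mol is the median size of a difference's change, 4.5 kcal/mol that of a reaction energy's shift; in eight pairs out of ten the change is 1.1 kcal/mol or less; ranking is possible at B3LYP-D3(BJ)/def2-SVP for 192 pairs: at ωB97M-V/def2-TZVP the ranking comes out the same in 148, opposite in none, too close to call in 44; that count includes this pair.

If a further pair from the class is to be judged, the difference at B3LYP-D3(BJ)/def2-SVP serves as the estimate at ωB97M-V/def2-TZVP, to within 1.1 kcal/mol eight times out of ten; of the 192 ranked pairs the ranking survives in 148; the 0.5 kcal/mol of a difference compares with 4.5 kcal/mol for a reaction energy on its own: at least double; the counts compare one setting with the other and give no verdict on either level.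

This pair: a change of 1.0 kcal/mol in the difference, within the 1.1 kcal/mol that covers eight pairs in ten; the ranking that can be given at B3LYP-D3(BJ)/def2-SVP, with the ethyl member lower, is too close to call at ωB97M-V/def2-TZVP.

How often such an estimate holds was counted on some computed cases of the class; for further cases it may hold less often.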